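`N#CC[N:6]=[N+:5]=[N-:2].CC(C)C[CH:8]=[CH2:4]`

Start with the ring: at the transition state five atoms make the ring in which the bonds change, N6, N5, N2, C4 and C8, and the reaction they belong to is `N#CC[N:6]=[N+:5]=[N-:2].CC(C)C[CH:8]=[CH2:4]>>CC(C)C[C@H:8]1[N:6](CC#N)[N:5]=[N:2][CH2:4]1`. Left of the arrow stand two separate molecules. The azide is the chain N6, N5, N2, with the cyanomethyl group on N6; as drawn, N5 carries the plus charge and N2 the minus charge. The alkene is C8 and C4: C8 carries one hydrogen and the isobutyl group, and C4 is the methylene end. Nothing links the two molecules yet, so a ring can only come from new bonds at the two ends of the azide. Which end goes to which carbon? Read it off the product: N6 is bonded to C8, and N2 is bonded to C4. The two substituted atoms, N6 and C8, are neighbours there, and so are the two unsubstituted ends, N2 and C4. Two bonds form, N6-C8 and N2-C4, and no bond breaks outright. N6-N5 drops to a single bond, and C8-C4 drops to a single bond. N5-N2 is drawn double on both sides of the arrow. No hydrogen moves: C4 is a methylene group on both sides, and C8 keeps its hydrogen. The formal charges on N5 and N2 are gone in the product as drawn. That product is a five-membered ring of three nitrogens and two carbons, a triazoline, running C8, N6, N5, N2, C4 and back to C8. C8 is a stereocentre there, bearing hydrogen, the isobutyl group, N6 and C4. The cyano group and the isobutyl group stand outside the ring, drawn the same on both sides. How high is the barrier for this step?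

No structure was relaxed in a solvent: each number there rests on single points at the gas-phase geometries and is set against the gas phase; energies are electronic, at B3LYP-D3(BJ)/def2-SVP, the barrier counted from the complex of the two partners; 0.5 kcal/mol or less counts as about the same. The calculation gives this step a barrier of 16.9 kcal/mol in the gas phase. The conductor-like model raises the barrier by 0.2 kcal/mol in acetonitrile and raises it by 0.1 kcal/mol in toluene: both count as about the same as in the gas phase. SMD lowers the barrier by 0.4 kcal/mol in acetonitrile and lowers it by 0.6 kcal/mol in toluene: the first counts as about the same as in the gas phase. The two continuum models part most for toluene: SMD gives a barrier 0.7 kcal/mol lower than the conductor-like model. Charges are IAO charges. The labelled atoms are N6, N5 and N2 of the azide and C8 and C4 of the alkene: N6-C8 and N2-C4 form, and N6-N5 and C8-C4 drop to a single bond. The labelled atoms bear 0.28 e less charge, whatever its sign, at the transition state than at the reactant end of the path. Of every 100 steps computed alike whose labelled atoms bear over 0.10 e less charge, signs aside, at the transition state, acetonitrile in the conductor-like model lowers the barrier in 31, leaves it about the same in 37 and raises it in 32: this step is one of the 37 with about the same barrier; in SMD acetonitrile leaves this step's barrier about the same.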